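`Cc1ccc(-[c:3]2[n:6][s:9][c:4](=O)[o:5]2)s1`

C3 of the five-membered ring carries a thiophene ring through one of the two carbons next to the thiophene sulfur, the other such carbon bears a methyl group, and C4 carries a carbonyl oxygen outside the ring: `Cc1ccc(-[c:3]2[n:6][s:9][c:4](=O)[o:5]2)s1>>Cc1ccc([C:3]#[N+:6][S-:9])s1.O=[C:4]=[O:5]`. The step drawn here, read from left to right, is a loss of carbon dioxide from a 1,3,4-oxathiazol-2-one to a nitrile sulfide. On the left stands one molecule, `Cc1ccc(-[c:3]2[n:6][s:9][c:4](=O)[o:5]2)s1`, whose five-membered ring runs C3, N6, S9, C4, O5 and back to C3. On the right stand two molecules. One is the nitrile sulfide `Cc1ccc([C:3]#[N+:6][S-:9])s1`, with the methylthiophene unit on C3, and the other is carbon dioxide, `O=[C:4]=[O:5]`, made of C4, O5 and the carbonyl oxygen. Two bonds break: C3-O5 and S9-C4. The drawing shows no new bond between atoms that were unbonded on the left. C3-N6 is drawn as a triple bond on the right, with a formal positive charge on N6 and a formal negative charge on S9, the end atom of the chain. C4-O5 is drawn as a double bond in carbon dioxide. On the right, C3 is bonded to the thiophene carbon and N6 alone, C4 to its two oxygens alone, and S9 to N6 alone.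

A reaction energy is the difference between the separate, relaxed molecules of the two sides; the comparison is of electronic energies in the gas phase; one set of geometries, optimised at B3LYP-D3(BJ)/def2-SVP, serves both levels. The reaction energy of this step is 8.5 kcal/mol at B3LYP/def2-SVP, 13.3 kcal/mol at B3LYP-D3(BJ)/def2-SVP, a shift of +4.8 kcal/mol. In this class, with 261 steps counted, the median shift is +4.8 kcal/mol, with eight of ten between +4.5 kcal/mol and +5.3 kcal/mol; this step is among those counted and lies inside that span. With a further step of this class in hand, the class's rule gives its reaction energy at B3LYP-D3(BJ)/def2-SVP as the one at B3LYP/def2-SVP plus 4.8 kcal/mol, usually to within 0.5 kcal/mol, as far as that span reaches from the median; such a margin covers the move from one level to the other and says nothing of the error left at the second. Worked on this step, 8.5 kcal/mol plus 4.8 kcal/mol makes 13.3 kcal/mol: the value at B3LYP-D3(BJ)/def2-SVP, to the tenth.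

How often such an estimate holds was counted on some computed cases of the class; for further cases it may hold less often.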